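The starting material is a four-membered ring: one nitrogen bearing hydrogen, one methylene group and two carbonyl carbons, each carbonyl flanked by the nitrogen and the methylene. The products are a ketene and an isocyanic acid molecule, `O=[C:7]1[NH:4][C:9](=O)[CH2:2]1>>O=[C:7]=[CH2:2].O=[C:9]=[NH:4]`. As drawn, C2-C9 breaks and N4-C7 breaks, two opposite sides of the ring. In the calculation, the product end of the path is one complex in which the product molecules lie side by side.

Atom by atom, the IAO charge, at B3LYP-D3(BJ)/def2-SVP, in e at the reactant end of the path, then at the transition state, then at the product end: C2 -0.36, -0.43, -0.51; C7 0.45, 0.55, 0.44; N4 -0.35, -0.61, -0.47; C9 0.45, 0.45, 0.50. N4 is the ring nitrogen that carries the hydrogen, and C7 is the carbonyl carbon that ends up in the ketene; for this pair, at the transition state N4 is more negative than at the reactant end of the path, by 0.26 e, and than at the product end, by 0.14 e; at the transition state C7 is more positive than at the reactant end of the path, by 0.10 e, and than at the product end, by 0.11 e. Taken together, the labelled atoms bear more charge, whatever its sign, at the transition state than at either end of the path.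

The Wiberg bond orders (IAO basis, at B3LYP-D3(BJ)/def2-SVP) of the bonds that change, again at the reactant end of the path, the transition state and the product end: C2-C9 0.93, 0.51, 0.00; N4-C7 1.08, 0.14, 0.00; C2-C7 0.93, 1.32, 1.79; N4-C9 1.08, 1.60, 2.02. N4-C7 is the amide bond to the ketene carbonyl, and C2-C9 joins the methylene carbon to the carbonyl carbon that stays with nitrogen; of the bonds that form or break, N4-C7, which breaks, has come furthest at the transition state, 87% of its change in bond order, and C2-C9, which breaks, least, 45%. Over the bonds that form or break (C2-C9 and N4-C7), and not over those that only change their order, the synchronicity at the transition state comes to 0.68; at 1 all of them would have gone through the same share of their change in bond order.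

N4 keeps its bond to C9 and C7 keeps its bond to the methylene carbon C2, while the bond between N4 and C7 breaks. The Wiberg orders of an atom's own changing bonds, summed at the reactant end of the path, then at the transition state, then at the product end: N4 (N4-C7 and N4-C9): 2.16, 1.74, 2.02, with its lowest value at the transition state; C7 (N4-C7 and C2-C7): 2.01, 1.46, 1.79, with its lowest value at the transition state. Where a labelled atom with two or more changing bonds is more negative at the transition state than at either end of the path, the sum of these bonds' orders is lowest at the transition state, by 0.10 or more against both ends, in 95 of every 100 such atoms in the steps computed for this set as this one was, neither lowest nor highest by that much in 5, and highest in 0; N4 belongs to the 95 with the lowest sum at the transition state.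

For the opening of this four-membered ring into its two cumulene fragments the computed path shows a 49.7 kcal/mol barrier in electronic energy above the minimum at the reactant end of the path at ωB97M-V/def2-TZVP//B3LYP-D3(BJ)/def2-SVP in the gas phase.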